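`C[n:4]1[n:8][c:1](C2OCCO2)[o:9][c:6]1=O`

In the reactant a methyl group sits on N4, a dioxolane ring is attached to C1 through its acetal carbon, and a carbonyl oxygen outside the ring sits on C6, the carbon between N4 and O9. The reaction as drawn is `C[n:4]1[n:8][c:1](C2OCCO2)[o:9][c:6]1=O>>C[N-:4][N+:8]#[C:1]C1OCCO1.O=[C:6]=[O:9]`. As drawn, from left to right, this step is a loss of carbon dioxide from a 1,3,4-oxadiazol-2(3H)-one to a nitrile imine.

The five-membered ring of the reactant runs from N4 through N8, C1, O9 and C6 back to N4. It holds two adjacent nitrogens, one oxygen and two carbons. C1 carries a double bond to N8, a single bond to O9 and the acetal carbon as its one neighbour outside the ring. C6 carries a double bond to the carbonyl oxygen and single bonds to N4 and O9, and this arrangement makes it the carbon of a cyclic carbamate. N4 has three single bonds, to the methyl carbon, to N8 and to C6. The acetal carbon bears one hydrogen and the two oxygens of the dioxolane ring, whose bonds all stay as drawn. Two ring bonds break, C1-O9 and N4-C6, and they flank the bond between O9 and C6. One molecule thus gives two. O9 stays on C6, and C6-O9 rises to a double bond, which gives carbon dioxide, with C6 double-bonded to two oxygens. In the other product, an open chain, C1-N8 rises to a triple bond. N8 now bears a formal positive charge, and N4 bears a formal negative charge beside its methyl group. C1 keeps the dioxolane ring.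

Both barriers count from the reactant at its lowest located minimum, at B3LYP-D3(BJ)/def2-SVP in the gas phase, with geometries and harmonic frequencies of that level; in this class one molecule passes through the saddle point. Vibrations keep half a quantum each even at absolute zero: the zero-point energy; its change on the way to the saddle point goes into the barrier. The barrier goes from 54.5 kcal/mol in electronic energy to 51.5 kcal/mol with zero-point energy: by -3.0 kcal/mol. Over 83 counted reactions of the class: a median of -3.3 kcal/mol, -3.6 kcal/mol to -3.0 kcal/mol for four in five. What to try on a further reaction of the class: take off 3.3 kcal/mol, allow a margin of 0.3 kcal/mol; at least four cases in five stayed inside that. What the median correction gives here, 51.2 kcal/mol, misses the computed 51.5 kcal/mol by 0.3 kcal/mol: inside the margin.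

How often such an estimate holds was counted on some computed cases of the class; for further cases it may hold less often.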